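`COC(=O)[C:8]1=[C:9](c2ccco2)[C@@H:2]2O[C@H:5]1[CH:6]=[CH:7]2`

What sits where? C8 carries the ester group. C9 carries a furyl ring. C8 and C9 are joined by a double bond as drawn. C2 and C5 are the bridgeheads. The ring oxygen links them, C7 and C6 link them on one side, and C9 and C8 link them on the other. I write the step down: `COC(=O)[C:8]1=[C:9](c2ccco2)[C@@H:2]2O[C@H:5]1[CH:6]=[CH:7]2>>COC(=O)[C:8]#[C:9]c1ccco1.o1[cH:2][cH:7][cH:6][cH:5]1`. As drawn, from left to right, this step is a retro-Diels-Alder loss of an alkyne from a 7-oxanorbornadiene to a furan.

I read off the bonds. Two bonds break, C2-C9 and C5-C8. C8 and C9 end up joined by a triple bond in the drawing. In the furan on the right, C2-C7 rises to a double bond, C6-C5 rises to a double bond, and C7-C6 drops to a single bond. That much is certain from the drawing alone.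

Now I ask what one would expect from these structures. The forecaster reasoned that both bonds would break in a single pericyclic transition state. It thought no intermediate would appear, so the path should run in one stage. The forecaster reasoned that the bridging oxygen would make the departing ring easy to release. It expected a barrier under that of an all-carbon adduct. The forecaster argued that the ester group would stabilise charge or radical character on C8. It concluded that C5-C8 should lengthen earlier and that C2-C9 should lag. The forecaster pictured a central transition state with stretched bonds.

Now I need energies. Barriers are counted from the minimum at the reactant end of the path; unless something else is named they are given in electronic energy, in the gas phase, at B3LYP-D3(BJ)/def2-SVP. I also need a measure for the bonds. Bond orders are Wiberg bond orders in the IAO basis and charges are IAO charges.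

I walk the path from the reactant end. Where does the transition state lie? The transition state comes at 45% of the stretch of the path in which the bonds change. I look at C2-C9 and C5-C8 there: 45% into the stretch of the path in which the bonds change, the electronic energy at B3LYP-D3(BJ)/def2-SVP in the gas phase stands at 35.0 kcal/mol above the minimum at the reactant end of the path; C2-C9 is 2.33 Å long (bond order 0.29), C5-C8 is 2.05 Å long (0.41). The blind forecast that the transition state would be central does not hold: judged by how far the bond changes have come, the transition state is late.

How high is the climb? The calculation puts it at a 35.0 kcal/mol barrier in electronic energy above the minimum at the reactant end of the path at B3LYP-D3(BJ)/def2-SVP in the gas phase. Beside it I set a 40.3 kcal/mol barrier in electronic energy above the minimum at the reactant end of the path at ωB97M-V/def2-TZVP//B3LYP-D3(BJ)/def2-SVP in the gas phase. The blind forecast of 28.0 kcal/mol for the barrier in electronic energy above the minimum at the reactant end of the path at B3LYP-D3(BJ)/def2-SVP in the gas phase lies 7.0 kcal/mol under the calculated value.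

In what sequence do the two bonds go? The blind forecast that C5-C8 would change before C2-C9 along the path has the numbers leaning against it: the lengths and bond orders at the transition state put C2-C9 ahead, though not by enough on every measure for a firm call. And how many stages does the path have? The forecast that the path would run in one stage holds: the path has a single stage.

Once more I check C2-C9 and C5-C8: 98% into the stretch of the path in which the bonds change, the electronic energy at B3LYP-D3(BJ)/def2-SVP in the gas phase stands at 25.6 kcal/mol above the minimum at the reactant end of the path; C2-C9 is 2.82 Å long (bond order 0.04), C5-C8 is 2.67 Å long (0.06). At 98% of that stretch the path is not yet at its end: the energy there lies 10.3 kcal/mol above the minimum at the product end of the path. The calculation gives a reaction energy in electronic energy between the minima at the two ends of the path at B3LYP-D3(BJ)/def2-SVP in the gas phase that comes to 15.3 kcal/mol.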